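The forecaster thought of the charges on seeing the structures. The drawn step, with labels on the reacting atoms, is this: `O([C@@:4](Oc1ccccc1)([O-:6])[NH2+:5]C(CO)(CO)CCc1ccc(cc1)-c1ccc(Oc2ccc(C)cc2)cc1)C(C)(C)C.c1ccc[nH:10][c:8]1=[O:3]>>c1cc(CCC(CO)(CO)[NH:5][C@:4]([OH:6])(OC(C)(C)C)Oc2ccccc2)ccc1-c1ccc(cc1)Oc1ccc(C)cc1.c1[c:8]([n:10]ccc1)[OH:3]`. What happens here is a proton relay through 2-pyridone that turns a zwitterionic tetrahedral adduct into the neutral form.

What can be read off the drawing? In the substrate, C4 carries O6 with its negative charge and N5 with its positive charge, beside a phenoxy group and a tert-butoxy group. N5 bears H5. In the pyridone, N10 bears H10 and C8 bears O3. Two bonds form, O6-H10 and H5-O3. Two bonds break, N5-H5 and N10-H10.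

What should these charges do? It reasoned that the charges on N5 and O6 would be poorly stabilised in the gas phase. The substrate should therefore be a high-energy species. Neutralising it should release a great deal of energy, even after paying for the change of the pyridone into its hydroxy tautomer.

The forecaster judged the alkoxide oxygen O6 to be a very strong base toward N10-H10. H10 should therefore move easily, and the forecaster pictured a transient ion pair of ammonium and pyridonate-like anion. In that pair O3 would be a good acceptor for H5. The forecaster concluded that the barrier would amount to the reorganisation that brings O3 close to H5.

The forecaster argued that a strongly downhill step should have an early transition state for the H5 transfer. N5-H5 should then be only moderately stretched at the transition state, and H5-O3 should remain a short, strong contact.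

How high is the barrier? Counting starts at the minimum at the start of the path, in gas-phase electronic energy; in that minimum the molecules lie together as one complex. The origin of both energies and geometries is the neural network potential OrbMol v2. The calculation arrives at a barrier of 6.1 kcal/mol. The blind guess of 2.5 kcal/mol for the barrier lies 3.6 kcal/mol under the calculated value. The start is one located arrangement of the partners, in one conformer, which need not be the lowest.

What is the energy balance of the step? The drawn step has a reaction energy of -2.2 kcal/mol, between the minima at either end, the products staying together as one complex. At this level and between these minima, the step releases less energy than the forecaster expected.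

Now the proton H10, which N10 gives up and O6 receives. The optimised structures have an N10-H10 distance of 1.04 Å in the path's first minimum. Beside it stand N10-H10 at 1.29 Å in the transition state and O6-H10 at 1.19 Å at the saddle point. The remaining distance of this proton is O6-H10 at 1.00 Å at the path's end.

How far has each bond changed at the saddle point? The Wiberg bond orders were computed with GFN2-xTB. For the proton H10, the computed structure shows an N10-H10 bond order of 0.42 at the transition state and an O6-H10 bond order of 0.45. For the proton H5, it shows an N5-H5 bond order of 0.52 and an H5-O3 bond order of 0.36. The two carbon-oxygen bonds on either side of the relay come out with a C4-O6 bond order of 1.13 and an O3-C8 bond order of 1.33.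

That leaves the distances around H5. On the nitrogen side, the computation shows N5-H5 measuring 1.05 Å at the path's reactant end. Next to it stands N5-H5 at 1.22 Å at the saddle. The forecast of 1.13 Å for N5-H5 is 0.09 Å shorter than the calculated value. Across the two bonds that break, N5-H5 in the transition structure, 1.22 Å, is shorter than N10-H10, 1.29 Å.

What of the oxygen side? The computed product has an H5-O3 distance of 1.00 Å at the end of the path. The saddle point shows an H5-O3 distance of 1.29 Å at the saddle. The guess of 1.45 Å for H5-O3 is 0.16 Å longer than the calculated value. The potential was fitted to ωB97M-V with def2-TZVPD. To match DFT on similar steps, the energy of the saddle point was lowered by three tenths of a kcal/mol. Electronic energies hold no zero-point energy, while a hydrogen moves in this step.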